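Consider the two partners as drawn. In `[CH2:1]=[N+:3]([O-:9])CC(=O)OC` the nitrogen N3 carries a formal positive charge and is bonded to three groups: the methylene end C1, the oxygen O9 with its formal negative charge, and a methylene group that leads on to a methyl ester. In `[CH2:7]=[CH:2]OC(=O)OC` the alkene carbon C2 bears the methoxycarbonyloxy group, while C7 is an unsubstituted methylene end. The reaction as drawn is `COC(=O)C[N+:3](=[CH2:1])[O-:9].COC(=O)O[CH:2]=[CH2:7]>>COC(=O)C[N:3]1[CH2:1][CH2:7][C@H:2](OC(=O)OC)[O:9]1`.

As drawn, from left to right, this step is a 1,3-dipolar cycloaddition of a nitrone to an alkene.

Two bonds must form, C1-C7 and O9-C2, while C1-N3 and C7-C2 each drop to a single bond. The product contains a ring of five atoms, N3, C1, C7, C2 and O9, with the methoxycarbonyloxy group on C2, the ring carbon bonded to O9. At the saddle point the reacting atoms form a ring of five atoms, and the arrangement is endo, with the methoxycarbonyloxy group as the reference group.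

The saddle point and the minima on both sides were optimised at B3LYP-D3(BJ)/def2-SVP, and each other level named below is a single point on those geometries. A barrier quoted for this step is always a barrier at some level. What barrier does each level assign to this one saddle point? What reaction energy does each assign to the step? How far does each barrier stand from the value at the geometry's own level?

Throughout, unless something else is named, barriers are counted from the separated molecules and given in electronic energy, in the gas phase, at B3LYP-D3(BJ)/def2-SVP. The calculation assigns the saddle point a 2.4 kcal/mol barrier at B3LYP-D3(BJ)/def2-SVP in the gas phase, in electronic energy, above the separated molecules. A single point with another basis set yields a 2.2 kcal/mol barrier at B3LYP-D3(BJ)/6-31G(d)//B3LYP-D3(BJ)/def2-SVP in the gas phase, in electronic energy, above the separated molecules. Another functional on the original basis set yields a 2.1 kcal/mol barrier at PBE0-D3(BJ)/def2-SVP//B3LYP-D3(BJ)/def2-SVP in the gas phase, in electronic energy, above the separated molecules. The next pair of single points comes out at a 6.1 kcal/mol barrier at ωB97X-D/def2-SVP//B3LYP-D3(BJ)/def2-SVP in the gas phase, in electronic energy, above the separated molecules and a 12.6 kcal/mol barrier at ωB97X-D/def2-TZVP//B3LYP-D3(BJ)/def2-SVP in the gas phase, in electronic energy, above the separated molecules. The series closes with a 10.5 kcal/mol barrier at M06-2X/def2-TZVP//B3LYP-D3(BJ)/def2-SVP in the gas phase, in electronic energy, above the separated molecules.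

The two ends of the step have their own figures. For the geometry's own level, the calculation finds a reaction energy of -42.9 kcal/mol at B3LYP-D3(BJ)/def2-SVP in the gas phase, in electronic energy, between the separate, relaxed molecules of the two sides. In the same sequence of single points stand a reaction energy of -45.1 kcal/mol at B3LYP-D3(BJ)/6-31G(d)//B3LYP-D3(BJ)/def2-SVP in the gas phase, in electronic energy, between the separate, relaxed molecules of the two sides and a reaction energy of -49.6 kcal/mol at PBE0-D3(BJ)/def2-SVP//B3LYP-D3(BJ)/def2-SVP in the gas phase, in electronic energy, between the separate, relaxed molecules of the two sides. Next come a reaction energy of -48.9 kcal/mol at ωB97X-D/def2-SVP//B3LYP-D3(BJ)/def2-SVP in the gas phase, in electronic energy, between the separate, relaxed molecules of the two sides and a reaction energy of -40.6 kcal/mol at ωB97X-D/def2-TZVP//B3LYP-D3(BJ)/def2-SVP in the gas phase, in electronic energy, between the separate, relaxed molecules of the two sides. The remaining single point gives a reaction energy of -43.3 kcal/mol at M06-2X/def2-TZVP//B3LYP-D3(BJ)/def2-SVP in the gas phase, in electronic energy, between the separate, relaxed molecules of the two sides.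

Now the distance of each barrier from the reference value, in the same sequence. With the change of basis set, set against B3LYP-D3(BJ)/def2-SVP, B3LYP-D3(BJ)/6-31G(d)//B3LYP-D3(BJ)/def2-SVP moves the barrier, counted from the separated molecules, by 0.2 kcal/mol: the two values count as about the same; both barriers are in electronic energy in the gas phase. For the second functional on the original basis set, set against B3LYP-D3(BJ)/def2-SVP, PBE0-D3(BJ)/def2-SVP//B3LYP-D3(BJ)/def2-SVP moves the barrier, counted from the separated molecules, by 0.3 kcal/mol: the two values count as about the same; both barriers are in electronic energy in the gas phase. The next comparison is this: set against B3LYP-D3(BJ)/def2-SVP, ωB97X-D/def2-SVP//B3LYP-D3(BJ)/def2-SVP raises the barrier, counted from the separated molecules, by 3.7 kcal/mol; both barriers are in electronic energy in the gas phase. With the other of its two basis sets, set against B3LYP-D3(BJ)/def2-SVP, ωB97X-D/def2-TZVP//B3LYP-D3(BJ)/def2-SVP raises the barrier, counted from the separated molecules, by 10.2 kcal/mol; both barriers are in electronic energy in the gas phase. For the final single point, set against B3LYP-D3(BJ)/def2-SVP, M06-2X/def2-TZVP//B3LYP-D3(BJ)/def2-SVP raises the barrier, counted from the separated molecules, by 8.1 kcal/mol; both barriers are in electronic energy in the gas phase.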